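`[Pd+:4](<-[P:1](C(C)C)(C(C)C)C(C)C)(<-[OH:2][B-:3]1([c:5]2ccc(F)cc2)OCCO1)[c:6]1nc([nH]c1/C=C1\C(C)=NN(c2ccccc2)C1=O)CCCC`

Around Pd4 I first see an imidazole ring, attached through its carbon C6, and a boronate, attached through its hydroxyl oxygen O2. Here is the whole step: `[Pd+:4](<-[P:1](C(C)C)(C(C)C)C(C)C)(<-[OH:2][B-:3]1([c:5]2ccc(F)cc2)OCCO1)[c:6]1nc([nH]c1/C=C1\C(C)=NN(c2ccccc2)C1=O)CCCC>>[Pd:4](<-[P:1](C(C)C)(C(C)C)C(C)C)(<-[OH:2][B:3]1OCCO1)([c:6]1nc([nH]c1/C=C1\C(=NN(C1=O)c1ccccc1)C)CCCC)[c:5]1ccc(F)cc1`

Pd4 carries triisopropylphosphine through P1. Both P1 and O2 reach the metal by arrows, each giving both electrons, while C6 has an ordinary bond to Pd4. The start carries a positive charge on Pd4 and a negative charge on B3.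

Further out, the imidazole has a butyl chain on the carbon between its nitrogens, and one of those nitrogens carries hydrogen. The ring carbon beside C6 holds an alkene link to a pyrazolone ring, which has a methyl group on one side and a phenyl group on nitrogen. None of that touches the metal in the drawing.

B3 sits in a ring with the oxygens of an ethylene glycol unit, and it also holds O2 and a fluorophenyl group through C5. That fluorophenyl group is the traveller.

What happens here is an aryl transfer from boron to palladium (a transmetalation).

The bond Pd4-C5 is completed, and C5-B3 is lost. At the finish, Pd4 holds P1, O2, C6 and C5, and B3 keeps O2 and its ring oxygens.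

Energies and coordinates come from OrbMol v2, which is a neural network potential.

Now for what the drawing leaves open. Is C5 already in contact with the metal before anything happens? The drawing leaves it out, but C5 bridges B3 and Pd4 from the start.

How are the atoms on Pd4 arranged at the top? At the top the four atoms on Pd4 pair off, C5 across from P1 and O2 across from C6.

How far along is the transfer at that stage? Pd4-C5 is 2.38 Å at the outset, 2.15 Å at the top and 2.05 Å at the finish. At the outset C5-B3 is 1.64 Å, at the top 2.00 Å.

What does boron do as it lets go of C5? At the top the total of the angles between the oxygens at B3 comes to 342°; it is 325° at the outset and 360° at the finish.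

And what about the other atoms on the metal? Pd4-C6 stays at 1.95 Å throughout. Pd4-P1 runs from 2.26 Å through 2.31 Å at the top to 2.38 Å. The angle C6-Pd4-O2 passes from 172° through 168° at the top to 168°.

The potential aims to copy ωB97M-V/def2-TZVPD.

Last question for my notes: what does the step cost, and where does it end?

The scale is gas-phase electronic energy, from the starting form, except where stated.

Getting over the top takes a barrier of 11.2 kcal/mol in electronic energy.

The path was followed from one starting conformer.

The companion figure to write down is a free energy barrier of 10.1 kcal/mol at 298 K (Grimme's treatment of low modes). The step ends 2.1 kcal/mol below its start in electronic energy. In free energy at 298 K the end lies at -3.1 kcal/mol against the start. Note also 13.3 kcal/mol in electronic energy for the reverse step.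

Only this step of the coupling was computed, starting from the bound boronate.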